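Which bonds have to be made and broken in `N#Cc1ccc([C@@H:6]2[CH2:9][C:2](=O)[O:4]2)cc1>>N#Cc1ccc([CH:6]=[CH2:9])cc1.O=[C:2]=[O:4]`, and what stands on each side?

Two bonds have to break, C9-C2 and C6-O4, and the step joins no pair of atoms that were apart. The step drawn here, read from left to right, is a loss of carbon dioxide from a beta-lactone ([2+2] cycloreversion to an alkene).

Take the left side. It holds a single molecule with a four-membered ring of three carbons and one oxygen. Going round that ring, C6 is bonded to O4 and to C9, C9 to C2, and C2 to O4, and C2 also carries a carbonyl oxygen outside the ring. C6 is a stereocentre that holds one hydrogen and a benzene ring, and on that benzene ring a cyano group stands para to C6. C9 is a methylene carbon with two hydrogens.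

The right side holds two separate molecules. One is the alkene `[CH2:9]=[CH:6]c1ccc(C#N)cc1`, in which C9-C6 rises to a double bond. There C9 is the open end of the vinyl group, and C6 is an alkene carbon on the benzene ring, no longer a stereocentre. The other is carbon dioxide, `O=[C:2]=[O:4]`, in which O4-C2 rises to a double bond, and C2 stands between its two oxygens.

One set of geometries, optimised at B3LYP-D3(BJ)/def2-SVP, serves both levels; each reaction energy is taken between the separate, relaxed molecules of the two sides; the energies are electronic, in the gas phase. The reaction energy of this step is -12.3 kcal/mol at B3LYP-D3(BJ)/def2-SVP, -17.5 kcal/mol at B3LYP-D3(BJ)/def2-TZVP: a shift of -5.2 kcal/mol. Among the 172 steps counted for this class, the same change of level shifts the reaction energy by -6.0 kcal/mol in the median, by -6.7 kcal/mol to -5.1 kcal/mol in eight of ten; among those counted, this step lies inside that span. With a further step of this class in hand, the reaction energy at B3LYP-D3(BJ)/def2-TZVP is estimated as the one at B3LYP-D3(BJ)/def2-SVP less 6.0 kcal/mol, with a margin of 0.9 kcal/mol, as far as that span reaches from the median; the margin is on the shift between the two levels alone, not on how accurate either level is. On this step: -12.3 kcal/mol less 6.0 kcal/mol gives -18.3 kcal/mol, against -17.5 kcal/mol at B3LYP-D3(BJ)/def2-TZVP; 0.8 kcal/mol apart, inside the margin.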